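In `C[C:5](=O)[O:7]/[CH:1]=[N:3]/c1ccc([N+](=O)[O-])cc1>>C[C:5](=O)[N:3](c1ccc([N+](=O)[O-])cc1)[CH:1]=[O:7]` one bond has to be made, N3-C5, and one has to be broken, O7-C5. As drawn, from left to right, this step is a Mumm rearrangement. The reactant, `C[C:5](=O)[O:7]/[CH:1]=[N:3]/c1ccc([N+](=O)[O-])cc1`, holds the reacting atoms in an open chain that runs C5, O7, C1, N3. C5 is the carbonyl carbon of an acetyl group: it bears a methyl group and a doubly bonded oxygen atom, and its remaining bond runs to O7. O7 is a singly bonded oxygen atom that links this acetyl group to C1. C1 bears one hydrogen atom and is doubly bonded to N3. The second neighbour of N3 is a benzene ring, which carries a nitro group para to N3. The product, `C[C:5](=O)[N:3]([CH:1]=[O:7])c1ccc([N+](=O)[O-])cc1`, is an isomer of the reactant and an imide, with N3 as its central atom. N3 has three carbon neighbours there: C5, C1 and a carbon atom of the ring. C5 and C1 are both carbonyl carbons on the product side, the first in an acetyl group and the second in a formyl group that keeps its hydrogen atom on C1. In the step, C5 passes from O7 to N3. C1-N3 drops to a single bond, and C1-O7 rises to a double bond. O7 ends as the carbonyl oxygen atom of the formyl group, with C1 as its one neighbour.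

The comparison is of electronic energies in the gas phase; a reaction energy is the difference between the reactant and the product, each at its lowest located minimum; the geometries come from B3LYP-D3(BJ)/def2-SVP and stay the same at both levels. For this step the calculation gives a reaction energy of -11.3 kcal/mol at B3LYP-D3(BJ)/def2-SVP and of -9.6 kcal/mol at B3LYP-D3(BJ)/def2-TZVP: the reaction energy shifts by +1.7 kcal/mol. In this class, with 147 steps counted, the shift has its median at +2.1 kcal/mol; +1.2 kcal/mol to +2.8 kcal/mol holds eight of ten; this step is among those counted and lies inside that span. As to a further step of the class, the class's rule gives that step's reaction energy at B3LYP-D3(BJ)/def2-TZVP as the one at B3LYP-D3(BJ)/def2-SVP plus 2.1 kcal/mol, allowing 0.9 kcal/mol (how far that span reaches from its median); the margin tells how well the one level can stand in for the other in this class, not how accurate either is. Worked on this step, -11.3 kcal/mol plus 2.1 kcal/mol makes -9.2 kcal/mol, where B3LYP-D3(BJ)/def2-TZVP gives -9.6 kcal/mol; the two values lie 0.4 kcal/mol apart, inside the margin.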